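In `COc1cccc(S[C:9]([O:8][CH2:3][CH:6]=[CH2:5])=[S:7])c1`, C9 carries three heteroatoms: the doubly bonded sulfur S7, the oxygen O8, and a second, unlabelled sulfur that bears a benzene ring with a methoxy group meta to it. O8 bears an allyl group. Its methylene carbon C3 is bonded to O8; its middle carbon C6 holds one hydrogen and is doubly bonded to C5, a terminal methylene carbon. C3 and C5 each carry two hydrogens and no other group. The product is `COc1cccc(S[C:9](=[O:8])[S:7][CH2:5][CH:6]=[CH2:3])c1`.

The step drawn here, read from left to right, is a [3,3] rearrangement of an O-allylic thiono compound to the S-allylic thiolo compound, drawn as one step.

In this product, C9 is the carbon of a carbonyl group, doubly bonded to O8 and flanked by two sulfur atoms: S7 and the sulfur that bears the methoxy-substituted ring. S7 now carries the three-carbon chain through C5, and C3 is the terminal methylene carbon at its other end. The new bond on the product side is S7-C5, and the bond that is gone is O8-C3. C9-O8 rises to a double bond, and S7-C9 drops to a single bond. Along the chain, C3-C6 rises to a double bond and C6-C5 drops to a single bond. O8 is bonded to C9 alone, and S7 to C9 and C5.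

The geometries come from B3LYP-D3(BJ)/def2-SVP and stay the same at both levels; all energies are electronic energies in the gas phase; each reaction energy is taken between the reactant and the product, each at its lowest located minimum.

For this step the calculation gives a reaction energy of -12.3 kcal/mol at B3LYP-D3(BJ)/def2-SVP and of -13.4 kcal/mol at ωB97M-V/def2-TZVP; that is a shift of -1.1 kcal/mol.

Within the class, over 344 counted steps, the median shift is -1.3 kcal/mol, with eight of ten between -1.9 kcal/mol and -0.8 kcal/mol; this step, one of those counted, lies inside that span.

With a further step of this class in hand, its reaction energy at B3LYP-D3(BJ)/def2-SVP less 1.3 kcal/mol stands for the one at ωB97M-V/def2-TZVP, give or take 0.6 kcal/mol, as far as that span reaches from the median; that margin is on the change of level alone.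

Worked on this step, -12.3 kcal/mol less 1.3 kcal/mol makes -13.6 kcal/mol, where ωB97M-V/def2-TZVP gives -13.4 kcal/mol; the two values lie 0.2 kcal/mol apart, inside the margin.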